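Student: When the amino group and its carbon add across this double bond through a ring of four atoms, how high is the climb, and what does the top of it look like?

Tutor: Let me begin with somebody who saw only the drawings and had to answer your question blind. The forecaster thought at once of a single bond adding across a double bond in a small ring. It reasoned that such a step should be costly, since two new bonds would have to form while an intact single bond is pulled apart. The forecaster then argued that the substituents would ease the climb. It mistook the carbon next to the amino group of the alkene for the nucleophilic, attacking end, which in an enamine is the far carbon of the double bond, and it pictured the carbon between the two nitrogens as the end that would be attacked. The forecaster reasoned that the carbon-carbon bond would therefore run in front, and that the amino nitrogen would swing across afterwards. It thought that this uneven timing would take something off the barrier, but that the carbon-nitrogen bond to be broken would keep the cost up. For the geometry, the forecaster expected the breaking bond to be stretched yet still intact, and the new bond to nitrogen was expected to be still long. It judged that the saddle point would sit in the middle of the path.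

Now to the structures themselves and then to the calculation. Some names are needed: partner A is `[H]/N=[CH:5]\[NH2:8]`, which bears C5 and N8, and partner B is `C/[CH:2]=[CH:6]\N`, which bears C2 and C6. The drawings tell what must happen. C6-C5 forms, C2-N8 forms, and N8-C5 breaks, giving `[H]/N=C\[C@H](N)[C@H](C)N`.

Take the geometry at the top of the path, beginning with the new bond to nitrogen. The optimised saddle point has a C2-N8 distance of 1.98 Å at the transition state, on the way to a C2-N8 distance of 1.46 Å at the product end of the path. The blind forecast of 2.10 Å for C2-N8 at the transition state is 0.12 Å longer than the calculated value and counts as a hit. The bond that has to go starts from an N8-C5 distance of 1.36 Å at the reactant end of the path, and the calculation finds an N8-C5 distance of 1.53 Å at the transition state. On that stretch, the forecast of 1.75 Å for N8-C5 is 0.22 Å longer than the calculated value. The carbon-carbon contact shows a C6-C5 distance of 1.73 Å.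

How far has each bond come? A word on the measure: the bond orders are of Wiberg's kind, in the IAO basis and the charges are IAO charges, at B3LYP-D3(BJ)/def2-SVP. By that measure C6-C5 stands at 68% of its change in bond order at the transition state, while C2-N8 stands at 47% of its change in bond order and N8-C5 stands at 31% of its change in bond order. Over the whole set, the three forming and breaking bonds have made 49% of their change in bond order on average. As to where the saddle point lies, the blind forecast that the transition state would be central holds: the saddle point is central.

That leaves the height you asked about, and a convention comes with it: unless something else is named, an energy here is an electronic energy at ωB97M-V/def2-TZVP on geometries from B3LYP-D3(BJ)/def2-SVP in the gas phase, and a barrier is counted from the separated molecules. It helps to look at what each molecule pays to reach its shape in the ring. The 39.6 kcal/mol of electronic energy to distort partner A, the 28.0 kcal/mol of electronic energy to distort partner B and the electronic interaction energy of -6.0 kcal/mol between them add up to the barrier of 61.6 kcal/mol in electronic energy above the separated molecules at B3LYP-D3(BJ)/def2-SVP in the gas phase. With the energy refined on the same geometries, the computed result is a barrier in electronic energy above the separated molecules at ωB97M-V/def2-TZVP//B3LYP-D3(BJ)/def2-SVP in the gas phase that comes to 64.2 kcal/mol. Set against that figure, the blind forecast of 38.0 kcal/mol for the barrier in electronic energy above the separated molecules at ωB97M-V/def2-TZVP//B3LYP-D3(BJ)/def2-SVP in the gas phase lies 26.2 kcal/mol under the calculated value.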